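`CC[C@@:4]1(c2cc(F)cc(F)c2)[CH2:8][C:5](=O)[O:3]1>>CC[C:4](c1cc(F)cc(F)c1)=[O:3].O=[C:5]=[CH2:8]`

`CC[C@:4]1(C2CCCC2)[CH2:8][C:5](=O)[O:3]1>>CC[C:4](C1CCCC1)=[O:3].O=[C:5]=[CH2:8]`

The two reactions drawn here belong to one class: read from left to right, each is a [2+2] cycloreversion of a beta-lactone to a ketene and a carbonyl compound.

The single change between the two structures is the group on C4, which gives each member its name. In the 3,5-difluorophenyl member this group is a benzene ring with fluorine on both meta carbons; in the cyclopentyl member it is a saturated ring of five carbons. Each reactant is a beta-lactone, a four-membered ring of three carbons and one oxygen. Around that ring, O3 is bonded to C4 and to C5, and C8, a methylene carbon, links C4 to C5. C5 is the carbonyl carbon of the lactone, and C4 carries an ethyl group in addition to the varied group.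

In both reactions two ring bonds break, C8-C4 and O3-C5. C8-C5 rises to a double bond, and C4-O3 rises to a double bond. The varied group sits directly on C4, a reacting atom, and its own atoms stay outside the bonds that change as drawn.

The ring opens into two product molecules. C5 and C8, with the carbonyl oxygen on C5, make up ketene, the same product in both reactions. C4 and O3 become the carbonyl group of a ketone that keeps the ethyl group and the varied group: an ethyl 3,5-difluorophenyl ketone from the 3,5-difluorophenyl member, an ethyl cyclopentyl ketone from the cyclopentyl member.

Both kinds of energy are asked on one set of geometries, optimised at B3LYP-D3(BJ)/def2-SVP, with the harmonic frequencies from there; a gap is called only where it is larger than 1.0 kcal/mol; a barrier means, for both members, the height above the reactant at its lowest located minimum; the level and the medium stay the same throughout: B3LYP-D3(BJ)/def2-SVP, in the gas phase; a zero-point-corrected energy holds the electronic energy and the zero-point energy of the harmonic vibrations.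

In electronic energy one finds a barrier of 49.1 kcal/mol for the 3,5-difluorophenyl member and of 51.3 kcal/mol for the cyclopentyl member; between the two lies a gap of 2.2 kcal/mol, the 3,5-difluorophenyl member being the lower.

In the zero-point-corrected energy, the 3,5-difluorophenyl member has a barrier of 46.3 kcal/mol and the cyclopentyl member one of 48.2 kcal/mol; the 3,5-difluorophenyl member's is the lower by 1.9 kcal/mol.

Going from electronic energy to the zero-point-corrected energy, the barrier of the 3,5-difluorophenyl member moves by -2.8 kcal/mol, that of the cyclopentyl member by -3.1 kcal/mol; the gap between the two, counted as the cyclopentyl member's barrier less the 3,5-difluorophenyl member's, changes from +2.2 kcal/mol to +1.9 kcal/mol, by 0.3 kcal/mol.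

Across 170 counted pairs of 138 reactions in this class, 3.0 kcal/mol is the median size of a barrier's move and 0.2 kcal/mol that of a gap's; eight of ten gaps move by 0.5 kcal/mol or less; of the 129 pairs whose gap is called in electronic energy, the order is kept in the zero-point-corrected energy by 124, turned round by none and too close to call for 5; this pair is among those counted.

As for a further pair of this class, the gap in electronic energy stands for the gap in the zero-point-corrected energy, give or take 0.5 kcal/mol in eight cases of ten; a single barrier is another matter: its median move, 3.0 kcal/mol, is at least twice the gap's, 0.2 kcal/mol; what is counted is how the change of the kind of energy carries through a pair, not the error of the harmonic treatment.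

With 0.3 kcal/mol, the move of this pair's gap lies within the 0.5 kcal/mol that eight of ten keep; the order of the two holds, with the 3,5-difluorophenyl member the lower in electronic energy as in the zero-point-corrected energy.

How often such an estimate holds was counted on some computed cases of the class; for further cases it may hold less often.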